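A: Start with the bonds. In `C[N:6]([NH:5][OH:7])[CH2:2]C`, C2-N6 breaks and O7-H7 breaks, while C2-H7 forms. The ethyl group leaves N6 and takes the hydroxyl hydrogen with it.

B: What is left behind?

A: The products are ethane, `C[CH3:2]`, and the fragment `C/[N:6]=[NH+:5]\[O-:7]`. As drawn, N6-N5 rises to a double bond, N5 carries a formal positive charge and O7 a formal negative one.

B: Trace the atoms that take part: C2, N6, N5, O7, H7. What shape do they take at the saddle point?

A: There the reacting atoms form a ring of five atoms. H7 crosses from O7 to C2 inside that ring.

B: Where was the geometry found?

A: The saddle point and the minima on both sides were optimised at B3LYP-D3(BJ)/def2-SVP. The other levels are single points on those structures.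

B: Then the open questions are these. How high is the barrier at the geometry's own level? What do the other levels give for it? How large is each shift, and which way does it go?

A: The convention comes before any energy: energies are given in electronic energy at B3LYP-D3(BJ)/def2-SVP in the gas phase, unless something else is named, and a barrier is counted from the minimum at the reactant end of the path.

B: The barriers, then.

A: For this hydrogen transfer, with the saddle point and the minima on both sides kept as optimised at B3LYP-D3(BJ)/def2-SVP, the barrier in electronic energy above the minimum at the reactant end of the path in the gas phase comes to 57.4 kcal/mol at B3LYP-D3(BJ)/def2-SVP, 67.6 kcal/mol at M06-2X/def2-TZVP and 66.1 kcal/mol at ωB97M-V/def2-TZVP.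

B: And the reaction energies, taken in the same order of levels?

A: At the geometry's own level the calculation finds a reaction energy in electronic energy between the minima at the two ends of the path at B3LYP-D3(BJ)/def2-SVP in the gas phase that comes to -4.5 kcal/mol. The next level yields a reaction energy in electronic energy between the minima at the two ends of the path at M06-2X/def2-TZVP//B3LYP-D3(BJ)/def2-SVP in the gas phase that comes to 3.3 kcal/mol. The third level has a reaction energy in electronic energy between the minima at the two ends of the path at ωB97M-V/def2-TZVP//B3LYP-D3(BJ)/def2-SVP in the gas phase that comes to 1.2 kcal/mol.

B: Now the shifts of the barrier against the geometry's own level.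

A: For the second of the three levels, in electronic energy in the gas phase, the change from B3LYP-D3(BJ)/def2-SVP to M06-2X/def2-TZVP//B3LYP-D3(BJ)/def2-SVP raises the barrier, counted from the minimum at the reactant end of the path, by 10.2 kcal/mol.

B: And for the third?

A: Here, in electronic energy in the gas phase, the change from B3LYP-D3(BJ)/def2-SVP to ωB97M-V/def2-TZVP//B3LYP-D3(BJ)/def2-SVP raises the barrier, counted from the minimum at the reactant end of the path, by 8.7 kcal/mol.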